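The groups around the reacting atoms can be read straight from the drawing: `O=c1o[cH:3][cH:1][cH:4][cH:8]1.CC[C:2](C=O)=[CH2:5]>>CC[C@@:2]1(C=O)[C@H:8]2C(=O)O[C@H:3]([CH:1]=[CH:4]2)[CH2:5]1`. In the ring partner, C8 sits next to the ring carbonyl carbon, and C3 is bonded to the ring oxygen. C1 and C4 lie between them. On the alkene, C2 carries the ethyl group and the aldehyde group, and C5 is a plain methylene end. Two bonds form, C8-C2 and C3-C5. C4-C1 rises to a double bond, and C1-C3, C4-C8 and C2-C5 drop to single bonds.

As drawn, from left to right, this step is a Diels-Alder reaction of a 2-pyrone with an alkene.

The forecaster reasoned that the ring was electron-poor because its conjugation was tied into the carbonyl. The forecaster thought that the ring would pay a penalty for lost delocalization when pulled out of plane. It reasoned that the aldehyde group would make a poor electronic match with that ring. The forecaster assumed that the ethyl group on C2 would hinder close approach. The forecaster reasoned that two pi bonds would become two sigma bonds, and it thought that the lost delocalization and the bridged product would take back part of that gain. The forecaster expected a net release of energy, smaller than for an unconstrained diene.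

The calculation follows the transition state in which the aldehyde's carbonyl group is s-cis to the reacting double bond beside it. To put a figure on the climb, energies are given in electronic energy at ωB97M-V/def2-TZVP//B3LYP-D3(BJ)/def2-SVP in the gas phase and a barrier is counted from the separated molecules, unless something else is named. For that saddle point the calculation finds an 18.3 kcal/mol barrier in electronic energy above the separated molecules at ωB97M-V/def2-TZVP//B3LYP-D3(BJ)/def2-SVP in the gas phase. The blind forecast of 24.0 kcal/mol for the barrier in electronic energy above the separated molecules at ωB97M-V/def2-TZVP//B3LYP-D3(BJ)/def2-SVP in the gas phase turned out 5.7 kcal/mol too high.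

Now the same saddle point in other kinds of energy. With zero-point energy it stands as a 19.7 kcal/mol barrier in electronic energy with zero-point energy above the separated molecules at ωB97M-V/def2-TZVP//B3LYP-D3(BJ)/def2-SVP in the gas phase. The enthalpy of activation is the heat content of the transition state minus that of the starting molecules, with zero-point and thermal motion counted in. Here that kind of energy gives a 19.1 kcal/mol barrier in enthalpy above the separated molecules at ωB97M-V/def2-TZVP//B3LYP-D3(BJ)/def2-SVP in the gas phase. Free energy then brings a 33.2 kcal/mol barrier in free energy (harmonic, 1 atm) above the separated molecules at ωB97M-V/def2-TZVP//B3LYP-D3(BJ)/def2-SVP in the gas phase. A change in the treatment of the low modes leaves a 33.5 kcal/mol barrier in free energy (low modes after Grimme, 1 atm) above the separated molecules at ωB97M-V/def2-TZVP//B3LYP-D3(BJ)/def2-SVP in the gas phase. Moving the standard state brings a 31.3 kcal/mol barrier in free energy (harmonic, 1 M) above the separated molecules at ωB97M-V/def2-TZVP//B3LYP-D3(BJ)/def2-SVP in the gas phase, and the same move on the other treatment brings a 31.6 kcal/mol barrier in free energy (low modes after Grimme, 1 M) above the separated molecules at ωB97M-V/def2-TZVP//B3LYP-D3(BJ)/def2-SVP in the gas phase.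

Next comes the level of theory. On the geometries optimised at B3LYP-D3(BJ)/def2-SVP, the saddle point's and those of the minima on both sides, the barrier in electronic energy above the separated molecules in the gas phase comes to 12.7 kcal/mol at B3LYP-D3(BJ)/def2-SVP, 16.9 kcal/mol at B3LYP-D3(BJ)/def2-TZVP, 17.6 kcal/mol at ωB97X-D/6-311+G(d,p), 19.9 kcal/mol at ωB97X-D/def2-TZVP and 18.3 kcal/mol at ωB97M-V/def2-TZVP. Taking each against the geometry's own level, from B3LYP-D3(BJ)/def2-SVP to B3LYP-D3(BJ)/def2-TZVP//B3LYP-D3(BJ)/def2-SVP the barrier, counted from the separated molecules, rises by 4.2 kcal/mol; both barriers are in electronic energy in the gas phase. Then from B3LYP-D3(BJ)/def2-SVP to ωB97X-D/6-311+G(d,p)//B3LYP-D3(BJ)/def2-SVP the barrier, counted from the separated molecules, rises by 4.9 kcal/mol; both barriers are in electronic energy in the gas phase. And from B3LYP-D3(BJ)/def2-SVP to ωB97X-D/def2-TZVP//B3LYP-D3(BJ)/def2-SVP the barrier, counted from the separated molecules, rises by 7.2 kcal/mol; both barriers are in electronic energy in the gas phase.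

Two solvents come last, each in two continuum models. The barrier, counted from the separated molecules, moves by 0.2 kcal/mol on the way from the gas phase into a conductor-like polarizable continuum model of toluene, at B3LYP-D3(BJ)/def2-SVP, in electronic energy: the two values count as about the same. Then the barrier, counted from the separated molecules, moves by 0.3 kcal/mol on the way from the gas phase into the SMD (solvation model based on density) continuum model of toluene, at B3LYP-D3(BJ)/def2-SVP, in electronic energy: the two values count as about the same. For the second solvent, the barrier, counted from the separated molecules, moves by 0.5 kcal/mol on the way from the gas phase into a conductor-like polarizable continuum model of acetonitrile, at B3LYP-D3(BJ)/def2-SVP, in electronic energy: the two values count as about the same. And the barrier, counted from the separated molecules, moves by 0.1 kcal/mol on the way from the gas phase into the SMD (solvation model based on density) continuum model of acetonitrile, at B3LYP-D3(BJ)/def2-SVP, in electronic energy: the two values count as about the same.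

That leaves the question of where the step leads. The step has a -24.0 kcal/mol reaction energy in electronic energy between the minima at the two ends of the path at ωB97M-V/def2-TZVP//B3LYP-D3(BJ)/def2-SVP in the gas phase. It also has a -27.2 kcal/mol reaction energy in electronic energy between the separate, relaxed molecules of the two sides at ωB97M-V/def2-TZVP//B3LYP-D3(BJ)/def2-SVP in the gas phase. The blind forecast of -17.0 kcal/mol for the reaction energy in electronic energy between the separate, relaxed molecules of the two sides at ωB97M-V/def2-TZVP//B3LYP-D3(BJ)/def2-SVP in the gas phase turned out 10.2 kcal/mol too high.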